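Groups first, straight off the drawing of `O=[C:8]([CH:7]=[N+:6]=[N-:2])[CH2:3]c1cccnc1`. C7 carries one hydrogen and the diazo group: N6 is bonded to it and has a formal plus charge, and N2 sits at the end with a formal minus charge. Next door is C8, a carbonyl carbon with its oxygen. On the other side of C8 sits C3, a methylene carbon with two hydrogens, and C3 carries the pyridine ring. That ring has six atoms, one of them nitrogen. Its point of attachment is a ring carbon with one ring carbon between it and the ring nitrogen. So the chain reads ring, C3, C8, C7, N6, N2, with the carbonyl oxygen as its one branch.

Now the whole change: `O=[C:8]([CH:7]=[N+:6]=[N-:2])[CH2:3]c1cccnc1>>[N:2]#[N:6].O=[C:8]=[CH:7][CH2:3]c1cccnc1`. One molecule goes in and two come out. C3 moves from C8 to C7: the C3-C8 bond breaks and the new bond C3-C7 forms. In the same step the C7-N6 bond breaks, and N6 and N2 leave as dinitrogen, `N#N`, their bond drawn double in the reactant and triple in this product. C8-C7 rises to a double bond. The other product is the ketene `O=[C:8]=[CH:7][CH2:3]c1cccnc1`. In it, C8 is bonded to just two atoms, its oxygen and C7, with a double bond to each. C7 keeps its hydrogen and now holds C3. C3 is still a methylene carbon, with both hydrogens and the pyridine ring on it, so the ring ends up one atom away from C7. The ring itself is drawn the same on both sides of the arrow, and both products are drawn neutral.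

A card of this reaction's class is counted over 56 reactions that we have computed ourselves, each with a path that joins its two ends; each is, as drawn, a Wolff rearrangement; all of them start from a diazoketone in which a primary carbon shifts (Wolff). A barrier counts from the minimum at the reactant end of the path; all energies are electronic, at ωB97M-V/def2-TZVP//B3LYP-D3(BJ)/def2-SVP in the gas phase. On the card the middle eight tenths of the barriers run from 33.0 kcal/mol to 36.1 kcal/mol, around a median of 34.0 kcal/mol. The card's test on itself: each member is left out in turn and given the median of the others; the mean absolute error is 1.0 kcal/mol, and 88% of the estimates lie within two kcal/mol. Left out in its turn, this reaction is given 34.0 kcal/mol. Computed for this reaction itself, the barrier is 33.8 kcal/mol. Against the card's middle eight tenths this barrier lies inside the span. At 0.2 kcal/mol too high, the estimate's miss is smaller than the card's mean error of 1.0 kcal/mol. At the saddle point, for C3-C7 the card's middle eight tenths run from 2.20 Å to 2.24 Å, the card's estimate is 2.22 Å, the calculated length 2.23 Å; for C3-C8 the card's middle eight tenths run from 1.59 Å to 1.64 Å, the card's estimate is 1.60 Å, the calculated length 1.62 Å; for C7-N6 the card's middle eight tenths run from 2.11 Å to 2.23 Å, the card's estimate is 2.19 Å, the calculated length 2.16 Å. The saddle point is early, judged by how far the bond changes have come.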